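Bonds to make and change in `CC(=O)[C:6]#[N+:8][O-:2].CC/[CH:1]=[CH:7]\C>>CC[C@H:1]1[C:6](C(C)=O)=[N:8][O:2][C@H:7]1C`: C6-C1 and O2-C7 are new, C6-N8 drops to a double bond and C1-C7 drops to a single bond. N8-O2 is drawn as a single bond on both sides of the arrow. No atom leaves: everything in the two reactants ends up in the one product.

Left-hand reactant: a nitrile oxide. C6 is triple-bonded to N8, N8 bears the formal plus charge, and O2 sits on N8 with the formal minus charge. C6 also bears an acetyl group, and the carbonyl of that group is untouched in this step. Right-hand reactant: an alkene. C1 bears an ethyl group, C7 bears a methyl group, each carries one hydrogen, and the two alkyl groups are drawn on the same side of C1-C7.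

Now the neighbours, atom by atom. The chain of C6, N8 and O2 has C6 and O2 as its ends, and C1 and C7 are the two ends of the alkene. Pairing the ends as drawn joins the acetyl-bearing carbon C6 to the ethyl-bearing carbon C1, and O2 to the methyl-bearing carbon C7. C6 starts with two neighbours, the acetyl carbon and N8, and gains C1 as a third. O2 starts with N8 alone and gains C7. N8 keeps C6 and O2 throughout.

Both links closed, the product has a ring of five atoms, running C1, C6, N8, O2, C7 and back to C1: an isoxazoline. The formal charges on N8 and O2 are gone, the acetyl group stays on C6 outside the ring, and C1 and C7 are ring carbons with one hydrogen each, both drawn as stereocentres. At the saddle point the five reacting atoms form a ring of five atoms as well. How high is the climb to that saddle point?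

Energies are electronic, at B3LYP-D3(BJ)/def2-SVP; the barrier is counted from the complex of the two partners; each number in a solvent rests on single points at the gas-phase geometries and is set against the gas phase; 0.5 kcal/mol or less counts as about the same. The calculation gives a barrier of 12.7 kcal/mol in the gas phase. In acetonitrile the conductor-like model raises the barrier by 0.2 kcal/mol and SMD raises it by 0.6 kcal/mol: the first counts as about the same as in the gas phase. In toluene the conductor-like model raises the barrier by 0.1 kcal/mol and SMD raises it by 0.5 kcal/mol: both count as about the same as in the gas phase. Between the two solvents in the conductor-like model the barrier differs by 0.1 kcal/mol, which counts as about the same. The charges are IAO charges. The labelled atoms are C6, N8 and O2 of the nitrile oxide and C1 and C7 of the alkene, and at them C6-C1 and O2-C7 form, C6-N8 drops to a double bond and C1-C7 drops to a single bond, with N8-O2 drawn single on both sides. Signs aside, the labelled atoms bear 0.24 e less charge at the transition state than at the reactant end of the path. Of every 100 steps computed alike whose labelled atoms bear over 0.10 e less charge, signs aside, at the transition state, acetonitrile in the conductor-like model lowers the barrier in 31, leaves it about the same in 36 and raises it in 33: this step is one of the 36 with about the same barrier; in SMD acetonitrile raises this step's barrier.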